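Which bonds change in `C=[CH:2][CH2:8][C@@H:4](N)[OH:6]>>N[CH:4]=[CH2:8].C=[CH:2][OH:6]`, and how high is the barrier of this step? C4 carries an amino group, a hydroxyl group with O6 and one hydrogen, and is a stereocentre as drawn; its neighbour C8 is a methylene group, which links C4 to C2, the inner carbon of a terminal vinyl group. This step is classed by the bonds that change in it: a carbon-oxygen bond forms, a carbon-carbon bond breaks, a carbon-oxygen bond breaks and a carbon-carbon single bond becomes a double bond; the other members are steps that start from one molecule, taken from two public data sets and computed anew, that share this pattern. The sorting looks at the changing bonds and at which of them share an atom, at nothing beyond in the molecule; the members hold up to 10 non-hydrogen atoms. The reactant `C=[CH:2][CH2:8][C@@H:4](N)[OH:6]` is one open chain of four carbons, with the carbon-carbon double bond at one end and both heteroatom groups on the carbon at the other end. O6 and C2 stand apart in this chain, with C4 and C8 between them on the path of bonds. Among these four atoms, C8-C2 breaks, C4-O6 breaks, C2-O6 forms, and C4-C8 rises to a double bond. At the saddle point C2, C8, C4 and O6 form a ring of four atoms. The one molecule gives two, each of two carbons. New in `[CH2:8]=[CH:4]N` is the double bond from C4 to C8, with C4 bearing the amino group and one hydrogen and C8 now a terminal methylene; new in `C=[CH:2][OH:6]` is the bond from C2 to O6, with C2 bearing the hydroxyl group and one hydrogen on its double bond. In this class one molecule passes through the saddle point; level, geometries and harmonic frequencies: B3LYP-D3(BJ)/def2-SVP; an ideal gas, 298.15 K, 1 atm; barriers count from the minimum at the reactant end of the path. From electronic to Gibbs free energy a barrier adds three changes: zero-point energy, thermal enthalpy, and entropy times minus the temperature. The electronic barrier of this step, 72.9 kcal/mol, becomes 70.8 kcal/mol in free energy: the correction amounts to -2.1 kcal/mol. Four in five of 325 counted steps of the class show a correction from -4.6 kcal/mol to -1.5 kcal/mol, median -2.8 kcal/mol; this step's correction lies inside that range. The rule to carry over: electronic barrier less 2.8 kcal/mol gives the barrier in free energy, within 1.8 kcal/mol for at least four in five counted steps. What the median correction gives here, 70.1 kcal/mol, misses the computed 70.8 kcal/mol by 0.7 kcal/mol: inside the margin.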